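`CC(C)/[CH:2]=[S+:6]/[O-:7].C[C:9](C(F)(F)F)=[CH2:1]`

What happens to this reaction when the ethyl group on C9 is swapped for a trifluoromethyl group?

Let us start with the ring of five reacting atoms, since every bond change of interest lies in it. Three of these atoms come from `CC(C)/[CH:2]=[S+:6]/[O-:7]`: C2, which carries the isopropyl group and a hydrogen, then S6, which has a double bond to C2 and a positive formal charge, and O7, which has a negative formal charge. The other two come from the alkene, which in the trifluoromethyl member is `C[C:9](C(F)(F)F)=[CH2:1]`: C1 is its methylene end, and C9 carries a methyl group and the trifluoromethyl group. In the ethyl member the alkene is `CC[C:9](C)=[CH2:1]`, with an ethyl group in that position.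

Drawn as a whole, the trifluoromethyl member reads `CC(C)/[CH:2]=[S+:6]/[O-:7].C[C:9](C(F)(F)F)=[CH2:1]>>CC(C)[C@@H:2]1[S:6][O:7][C@:9](C)(C(F)(F)F)[CH2:1]1`. Two bonds form, C2-C1 and O7-C9, and the ring closes. C2-S6 drops to a single bond, and C1-C9 drops to a single bond too.

Now look at where the change sits. The varied group is attached directly to C9, an atom that gains a bond, and it is one atom away from C1, the other alkene carbon. Two things are open. How high is the barrier in each member? And what does the group on C9 do at the transition state?

Take the energies to begin with: barriers are counted from the separated molecules; unless something else is named they are given in electronic energy, in the gas phase, at ωB97M-V/def2-TZVP//B3LYP-D3(BJ)/def2-SVP. In the calculation, from the ethyl member to the trifluoromethyl member the barrier in electronic energy above the separated molecules at ωB97M-V/def2-TZVP//B3LYP-D3(BJ)/def2-SVP in the gas phase goes up by 1.2 kcal/mol, from 17.0 kcal/mol to 18.2 kcal/mol.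

Next come the two transition states. Each is exo, with the reacting atoms in a ring of five atoms. Endo and exo go by the alkene's methyl group here, and not by the group that is varied. For the bonds, by bond order is meant the Wiberg bond order in the IAO basis, at B3LYP-D3(BJ)/def2-SVP. The bond to ask about at the outset is O7-C9, whose carbon carries the varied group. Then comes C2-C1, at the other end of the alkene. How far has each of them come, and how evenly do the two change? The computed structures answer both questions at once: the two members are about the same in the mean share of their change in bond order that the two forming bonds have made, the share of its change in bond order that C2-C1 has made, the share of its change in bond order that O7-C9 has made and the synchronicity, all at the transition state.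

Where on the path do these saddle points stand? In the calculation, the transition state is early in both members.

And where does the step end? The ring closes to `CC(C)[C@H]1C[C@@](C)(C(F)(F)F)OS1` in the trifluoromethyl member and to `CC[C@]1(C)C[C@H](C(C)C)SO1` in the ethyl member. For these two products, the reaction energy in electronic energy between the separate, relaxed molecules of the two sides at ωB97M-V/def2-TZVP//B3LYP-D3(BJ)/def2-SVP in the gas phase for the ethyl member, -38.2 kcal/mol, and that for the trifluoromethyl member, -37.4 kcal/mol, are about the same.

Finally, look at the barriers at the level used for the geometries. There the calculation has this result: the barrier in electronic energy above the separated molecules at B3LYP-D3(BJ)/def2-SVP in the gas phase for the ethyl member, 6.4 kcal/mol, and that for the trifluoromethyl member, 6.9 kcal/mol, are about the same.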